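Look at the drawing and start with the reacting atoms: `CO[C@H]1[C@@H](C#N)[C@:3]2(C)[N:7]=[N:9][C@H:5]1[N:6]=[N:1]2>>CO[C@H]1[C@@H](C#N)[C:3](C)=[N:7][N:9]=[CH:5]1.[N:6]#[N:1]`. What sits on them? C3 carries a methyl group and C5 a hydrogen. Next to C3 stands a ring carbon with a cyano group, and next to C5 a ring carbon with a methoxy group. As drawn, from left to right, this step is a retro-Diels-Alder loss of dinitrogen from the bicyclic adduct of an azine and an alkene. What links C3 and C5 in the reactant? Three bridges of two atoms each: the carbon pair with those two groups, the double-bonded pair N7 and N9, and the double-bonded pair N1 and N6. Which bonds go? C3-N1 breaks and N6-C5 breaks, and N1 and N6 leave as dinitrogen, with N1-N6 now a triple bond. What is new in the ring product? It is a six-membered ring in which C3-N7 rises to a double bond, C5-N9 rises to a double bond and N9-N7 drops to a single bond. C3 now bears its methyl group on one carbon-nitrogen double bond, and C5 its hydrogen on the other. Geometries from B3LYP-D3(BJ)/def2-SVP; on them electronic energies in the gas phase, barriers from the reactant at its lowest located minimum. 8.2 kcal/mol at B3LYP/def2-SVP, 8.4 kcal/mol at B3LYP-D3(BJ)/def2-SVP: this step's barrier moves by +0.2 kcal/mol between the two. That move has a median of +0.3 kcal/mol in its class (376 steps computed alike) and runs from +0.1 kcal/mol to +0.6 kcal/mol in eight of ten: this step lies inside that span. A small median move, +0.3 kcal/mol: the allowance is what to mind; the barrier at B3LYP-D3(BJ)/def2-SVP of a next step computed alike is estimated by its barrier at B3LYP/def2-SVP with the class's median added, give or take 0.3 kcal/mol: the sum lay that near in eight of ten or more of the steps counted. This step's own barriers, 8.2 kcal/mol at B3LYP/def2-SVP and 8.4 kcal/mol at B3LYP-D3(BJ)/def2-SVP, differ by 0.2 kcal/mol; the class's median added gives a sum of 8.5 kcal/mol, 0.1 kcal/mol away: within the allowance. This step does not belong to the 376 steps counted.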